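`COc1ccc(-[c:6]2[n:2][n:8](C)[c:9](=O)[o:4]2)cc1`

Look at the ring first, and note what sits on it. The reactant is a five-membered ring. C6 carries an aryl ring with a methoxy group in the para position, N8 carries a methyl group, and C9 carries a carbonyl oxygen and is joined to O4. Here is the step as drawn: `COc1ccc(-[c:6]2[n:2][n:8](C)[c:9](=O)[o:4]2)cc1>>COc1ccc([C:6]#[N+:2][N-:8]C)cc1.O=[C:9]=[O:4]`.

As drawn, from left to right, this step is a loss of carbon dioxide from a 1,3,4-oxadiazol-2(3H)-one to a nitrile imine.

Which bonds must go? C6-O4 breaks and N8-C9 breaks, and C9 leaves with its two oxygens as carbon dioxide.

What would you expect from the structures alone? The forecaster judged that two strong sigma bonds would stretch at once in a synchronous, allowed transition state. The forecaster reasoned that bond formation within the fragments would partly repay that cost. It expected the para methoxy group to stabilise the dipole being formed and to lower the barrier. The forecaster thought that the stability of carbon dioxide would stand against the loss of a conjugated ring and the creation of a high-energy dipole. It concluded that the fragmentation would be uphill in electronic energy, with the donor aryl group trimming that climb.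

How high does the barrier come out, then? Energies are given in electronic energy at ωB97M-V/def2-TZVP//B3LYP-D3(BJ)/def2-SVP in the gas phase, unless something else is named, and a barrier is counted from the reactant at its lowest located minimum. For this saddle point the calculation gives a barrier of 58.7 kcal/mol in electronic energy above the reactant at its lowest located minimum at ωB97M-V/def2-TZVP//B3LYP-D3(BJ)/def2-SVP in the gas phase. The blind forecast of 38.0 kcal/mol for the barrier in electronic energy above the reactant at its lowest located minimum at ωB97M-V/def2-TZVP//B3LYP-D3(BJ)/def2-SVP in the gas phase came out 20.7 kcal/mol too low.

From where do you count it? You have a single reactant molecule here. Start at the other zero on offer and you read a barrier of 58.7 kcal/mol in electronic energy above the minimum at the reactant end of the path at ωB97M-V/def2-TZVP//B3LYP-D3(BJ)/def2-SVP in the gas phase.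

Next, hold the geometries fixed and change the level of theory. The barrier in electronic energy above the reactant at its lowest located minimum in the gas phase, always with the saddle point and the minima on both sides as optimised at B3LYP-D3(BJ)/def2-SVP, comes to 53.3 kcal/mol at B3LYP-D3(BJ)/def2-SVP, 53.5 kcal/mol at B3LYP/6-31G(d), 61.0 kcal/mol at M06-2X/6-31G(d) and 58.7 kcal/mol at ωB97M-V/def2-TZVP. Now take two of these in turn. Set against B3LYP-D3(BJ)/def2-SVP, B3LYP/6-31G(d)//B3LYP-D3(BJ)/def2-SVP moves the barrier, counted from the reactant at its lowest located minimum, by 0.2 kcal/mol, which counts as about the same, both in electronic energy in the gas phase. Set against B3LYP-D3(BJ)/def2-SVP, M06-2X/6-31G(d)//B3LYP-D3(BJ)/def2-SVP raises the barrier, counted from the reactant at its lowest located minimum, by 7.7 kcal/mol, both in electronic energy in the gas phase.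

Where does the step lead? The path ends with a reaction energy in electronic energy between the minima at the two ends of the path at ωB97M-V/def2-TZVP//B3LYP-D3(BJ)/def2-SVP in the gas phase that comes to 49.1 kcal/mol. You also get a reaction energy in electronic energy between the minima at the two ends of the path at B3LYP-D3(BJ)/def2-SVP in the gas phase that comes to 43.1 kcal/mol. Full separation brings a reaction energy in electronic energy between the separate, relaxed molecules of the two sides at ωB97M-V/def2-TZVP//B3LYP-D3(BJ)/def2-SVP in the gas phase that comes to 53.5 kcal/mol. The blind forecast of 21.0 kcal/mol for the reaction energy in electronic energy between the separate, relaxed molecules of the two sides at ωB97M-V/def2-TZVP//B3LYP-D3(BJ)/def2-SVP in the gas phase came out 32.5 kcal/mol too low.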